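`C[CH:9]=[O:6].N[C:4]1([OH:1])N=[CH:8]1`

On the carbonyl carbon C9 of acetaldehyde stand a methyl group and a hydrogen; on C4 of the partner, a three-membered ring of C4, C8 and one nitrogen, stand an amino group and the hydroxyl group O1-H1, and C8 bears a hydrogen and a double bond to the ring nitrogen. The step as drawn is `C[CH:9]=[O:6].N[C:4]1([OH:1])N=[CH:8]1>>C[CH:9]([OH:6])/[CH:8]=N\[C:4](N)=[O:1]`. In this step, as in every member of its class, a carbon-carbon bond forms, a hydrogen-oxygen bond forms, a carbon-carbon bond breaks, a hydrogen-oxygen bond breaks, a carbon-oxygen single bond becomes a double bond and a carbon-oxygen double bond becomes a single bond; the members are steps that start from two molecules, all from a public data set and recomputed here. The class takes in which changing bonds share an atom and leaves out all else in a structure; in size the members go up to 10 non-hydrogen atoms. C4-C8 breaks, and the three-membered ring opens. C8 forms a new bond to C9. H1 leaves O1 for O6: O1-H1 breaks and O6-H1 forms. C4-O1 rises to a double bond, and C9-O6 drops to a single bond. At the saddle point the reacting atoms C9, C8, C4, O1, H1 and O6 form a ring of six atoms. The product is an open chain: C9 bears the hydroxyl group O6-H1 beside its methyl group, C8 links C9 to the nitrogen through its double bond, and C4 is a carbonyl carbon bearing the amino group and that nitrogen. Barriers from the separated molecules, in electronic energy, in the gas phase, on geometries optimised at B3LYP-D3(BJ)/def2-SVP. The barrier of this step: 8.1 kcal/mol at B3LYP-D3(BJ)/def2-SVP; 16.5 kcal/mol at ωB97M-V/def2-TZVP; the move, +8.4 kcal/mol. Among the 119 steps of its class computed alike the median move is +9.9 kcal/mol; between +7.4 kcal/mol and +12.7 kcal/mol lie eight of ten: this step lies inside that span. What carries over to a next step computed alike is the barrier at B3LYP-D3(BJ)/def2-SVP plus the class's median, with an allowance of 2.8 kcal/mol, as an estimate of the barrier at ωB97M-V/def2-TZVP: it held in eight of ten or more of these steps. Taken as it is, this step's barrier at B3LYP-D3(BJ)/def2-SVP misses the one at ωB97M-V/def2-TZVP by 8.4 kcal/mol; once the median is added the distance is 1.5 kcal/mol (the sum: 18.0 kcal/mol): within the allowance. This step belongs to the 119 steps counted.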